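The bonds to be made and changed in this step stand in one labelled reaction: `c1cc([C:8](/[CH:4]=[CH:3]/COC[CH:9]=[CH2:5])=[CH2:1])ccn1>>c1cc([C:8]2=[CH:4][C@H:3]3COC[C@H:9]3[CH2:5][CH2:1]2)ccn1`. The step drawn here, read from left to right, is an intramolecular Diels-Alder reaction.

Which bonds change? Two bonds form, C3-C9 and C1-C5. No bond breaks. C8-C1, C3-C4 and C9-C5 each drop to a single bond, and C4-C8 rises to a double bond.

What makes up the diene? In the reactant, a chain of four carbons runs C1, C8, C4, C3, with double bonds between C1 and C8 and between C4 and C3. C1 is a methylene end. C8 bears the pyridine ring, attached at the ring carbon opposite the nitrogen. C4 bears one hydrogen. C3 bears one hydrogen and a methylene group of the tether.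

What does the diene meet? C9 and C5 are the two carbons of a terminal vinyl group. C5 is a methylene end, and C9 bears one hydrogen and the other methylene group of the tether. Between C3 and C9 runs a chain of three atoms: methylene, ether oxygen, methylene. Diene and alkene therefore lie in one molecule.

What is new in the product? A six-membered carbocycle of C1, C5, C9, C3, C4 and C8 has closed, and its one double bond lies between C4 and C8, with the pyridine ring on C8. The tether now lies in a five-membered ring of C3, C9, two methylene carbons and the oxygen. The two rings share the new bond between C3 and C9, and each of these two carbons is a stereocentre bearing one hydrogen.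

Geometries from B3LYP-D3(BJ)/def2-SVP; on them electronic energies in the gas phase, barriers from the reactant at its lowest located minimum. 18.5 kcal/mol at B3LYP-D3(BJ)/def2-SVP, 20.3 kcal/mol at B3LYP-D3(BJ)/def2-TZVP: this step's barrier moves by +1.8 kcal/mol between the two. Over 329 steps of the class, computed alike, that change has a median of +2.9 kcal/mol; its middle eight tenths run from +1.6 kcal/mol to +4.2 kcal/mol: this step lies inside that span. In eight of ten or more of these steps the class's median, added to the barrier at B3LYP-D3(BJ)/def2-SVP, gave the barrier at B3LYP-D3(BJ)/def2-TZVP to within 1.3 kcal/mol: on a next step of the class computed alike allow for that much. For this step too the sum came within the allowance: 21.4 kcal/mol, 1.1 kcal/mol from its barrier at B3LYP-D3(BJ)/def2-TZVP.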